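How high is the barrier when methyl azide adds across the carbon-carbon double bond of this unsaturated aldehyde, and how far does that figure shift from one setting of the calculation to the next?

Begin with the ring of five reacting atoms at the saddle point, and find those atoms in the reaction as drawn: `C[N:2]=[N+:9]=[N-:5].CC/[CH:7]=[CH:4]/C=O>>CC[C@H:7]1[N:2](C)[N:9]=[N:5][C@@H:4]1C=O`. Three of them are the nitrogen chain of the azide: N2, which carries the methyl group, then the central N9, then the terminal N5. The other two are the alkene carbons: C7, which carries the ethyl group, and C4, which carries the formyl group. At the saddle point the carbonyl of the formyl group is s-cis to the reacting C7-C4 double bond.

Now read the structures across the arrow. N2 has two neighbours on the left, the methyl carbon and N9, and three on the right, where C7 joins them. N5 is a chain end on the left, with N9 alone beside it, and on the right it is bonded to C4 as well. Each alkene carbon has three neighbours on the left and four on the right. The new bonds N2-C7 and N5-C4 form in the same step, so the two ends of the azide close onto the two alkene carbons. N2-N9 drops to a single bond, and C7-C4 drops to a single bond. N9-N5 is drawn double on both sides of the arrow. The azide as drawn has a formal plus on N9 and a formal minus on N5, and the product as drawn bears no formal charges. The product is a triazoline, a ring of five atoms as drawn, with the methyl group on N2, the ethyl group on C7 and the formyl group on C4. C7 and C4 are both stereocentres there. The formyl group keeps its carbon-oxygen double bond on both sides of the arrow.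

Energies are electronic, at B3LYP-D3(BJ)/def2-SVP; the barrier is counted from the complex of the two partners; each number in a solvent rests on single points at the gas-phase geometries and is set against the gas phase; 0.5 kcal/mol or less counts as about the same. For this addition the calculation finds a barrier of 16.9 kcal/mol in the gas phase. With the conductor-like model, acetonitrile lowers the barrier by 1.1 kcal/mol; toluene lowers it by 0.5 kcal/mol: the second counts as about the same as in the gas phase. With SMD, acetonitrile lowers the barrier by 1.3 kcal/mol; toluene lowers it by 0.9 kcal/mol. For each solvent the two continuum models, the conductor-like one and SMD, give barriers within 0.5 kcal/mol of each other. Charges are IAO charges. The labelled atoms are N2, N9 and N5 of the azide chain and C7 and C4 of the alkene unit, and at them N2-C7 and N5-C4 form, N2-N9 drops to a single bond and C7-C4 drops to a single bond. At the transition state the labelled atoms bear 0.28 e less charge, signs aside, than at the reactant end of the path. Of every 100 steps computed alike whose labelled atoms bear over 0.10 e less charge, signs aside, at the transition state, acetonitrile in the conductor-like model lowers the barrier in 31, leaves it about the same in 35 and raises it in 34: this step is one of the 31 with the lower barrier; in SMD acetonitrile lowers this step's barrier.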